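A: Here is the step: `c12nc(ccc1CCCN2)CC[C@@H]1CCN(C([C@H](c2cccc(c2)N2CCN(CC2)C)[CH2:2])=O)C1.COC([CH:3]=[CH2:4])=O>>C1[C@@H](CCc2nc3NCCCc3cc2)CN(C(=O)[C@@H]([CH2:2][CH2:4][CH:3]C(OC)=O)c2cc(ccc2)N2CCN(CC2)C)C1`. What changes in it, and how high is the barrier?

B: Take the bonds: C2-C4 forms, joining the terminal methylene carbon C2 of the substrate to the methylene carbon C4 of the methyl acrylate, and no bond breaks as drawn. C4-C3 turns into a single bond. The change drawn is an addition of a carbon radical to an alkene bearing an acceptor group. Now the neighbours of the reacting atoms. C2 is attached to a stereocentre that carries an amide carbonyl and a benzene ring with a methylpiperazine group on it. In the methyl acrylate, C3 carries the ester group and C4 carries two hydrogens. In the product the unpaired electron is drawn on C3, right beside the ester carbonyl.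

Two questions are open. How far apart are C2 and C4 at the saddle, and how much of the double bond remains there? For the alkene carbons, the computation shows C4-C3 measuring 1.32 Å at the start of the path. The new bond and the alkene bond appear as C2-C4 measuring 2.33 Å at the saddle point and C4-C3 measuring 1.35 Å in the transition state. Those same two bonds then appear as C2-C4 measuring 1.54 Å in the path's last minimum and C4-C3 measuring 1.48 Å in the path's last minimum.

How high is the climb, and where does the step come out? For the energies, the scale is gas-phase electronic energy, from the complex of the two partners. The origin of both energies and geometries is OrbMol v2 (a neural network potential). The step has a 9.6 kcal/mol barrier. Overall it shows a reaction energy that comes to -25.5 kcal/mol from the first minimum to the last. One conformer and arrangement of the partners was followed, and a lower one is not ruled out. The potential was trained to match ωB97M-V with def2-TZVPD.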